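Notes to self on this series. The dipole is the same in all five members: `CC(=O)/[CH:10]=[N+:8](/C)[CH2-:6]`. C6 is a methylene end with a formal minus charge, N8 carries a formal plus charge and a methyl group, and C10 carries an acetyl group and a double bond to N8. Opposite it stands a monosubstituted alkene, here `FC(F)(F)[CH:7]=[CH2:9]`: C9 is the unsubstituted methylene end, and C7 bears the group that varies.

The trifluoromethyl member as drawn: `CC(=O)/[CH:10]=[N+:8](/C)[CH2-:6].FC(F)(F)[CH:7]=[CH2:9]>>CC(=O)[C@H:10]1[N:8](C)[CH2:6][C@@H:7](C(F)(F)F)[CH2:9]1`. C10-C9 forms, C6-C7 forms, and C9-C7 and C10-N8 each drop to a single bond. The drawn product holds a five-membered ring with one nitrogen in it.

What changes from member to member sits on C7. Three groups reach C7 through a heteroatom: nitro in `[CH2:9]=[CH:7][N+](=O)[O-]` through nitrogen, methoxy in `[CH2:9]=[CH:7]OC` through oxygen, methylseleno in `[CH2:9]=[CH:7][Se]C` through selenium. Two reach it through carbon: trifluoromethyl, where that carbon carries three fluorines, and cyanomethyl in `[CH2:9]=[CH:7]CC#N`, where a methylene stands between C7 and the cyano group.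

With one dipole throughout, one would expect the group on C7 to decide the ranking. The forecaster reasoned that the filled frontier orbital of the dipole would dominate, so that the barrier would fall as the alkene became poorer in electrons. The forecaster expected the lowest barrier for the nitro member because nitro would be the strongest acceptor of the set. The trifluoromethyl member should come next through strong withdrawal along its single bonds. The methylseleno member was expected to follow as a moderately activated alkene. The forecaster reasoned that the cyanomethyl group would behave almost like a plain alkyl group and that this member would come after the methylseleno one. The methoxy member should stand highest of all because a strong pi donor would be a mismatch for a nucleophilic dipole.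

Energies next. Unless something else is named, barriers are counted from the separated molecules and given in electronic energy, in the gas phase, at ωB97M-V/def2-TZVP//B3LYP-D3(BJ)/def2-SVP. Each member's transition state is the exo one; the endo paths are not compared here. As for the ordering of the five barriers, the blind forecast that the barriers would rise in the order the nitro member, the trifluoromethyl member, the methylseleno member, the cyanomethyl member and the methoxy member does not hold: in rising order of the barrier in electronic energy above the separated molecules at ωB97M-V/def2-TZVP//B3LYP-D3(BJ)/def2-SVP in the gas phase: the nitro member, -0.5 kcal/mol; the trifluoromethyl member, 1.9 kcal/mol; the cyanomethyl member, 4.0 kcal/mol; the methylseleno member, 5.6 kcal/mol; the methoxy member, 9.9 kcal/mol. Across the five, the calculation has a range of 10.4 kcal/mol between the lowest and the highest value of the barrier in electronic energy above the separated molecules at ωB97M-V/def2-TZVP//B3LYP-D3(BJ)/def2-SVP in the gas phase in the series.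

Which other quantity moves with these barriers? Start with the reaction energy. In rising order of the reaction energy in electronic energy between the separate, relaxed molecules of the two sides at ωB97M-V/def2-TZVP//B3LYP-D3(BJ)/def2-SVP in the gas phase: the nitro member, -60.9 kcal/mol; the trifluoromethyl member, -58.4 kcal/mol, and the cyanomethyl member, -57.9 kcal/mol, about the same; the methylseleno member, -55.1 kcal/mol; the methoxy member, -53.9 kcal/mol. Does the reaction energy go along with the barrier here?

Among the five members, in every pair that differs in both, the lower barrier in electronic energy above the separated molecules at ωB97M-V/def2-TZVP//B3LYP-D3(BJ)/def2-SVP in the gas phase goes with the lower reaction energy between the separate, relaxed molecules of the two sides; in one further pair the barrier differs though the reaction energy does not.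

Next come the charges. Charges are IAO charges and bond orders are Wiberg bond orders in the IAO basis, at B3LYP-D3(BJ)/def2-SVP. Start with the unsubstituted end of the alkene. The calculation has a charge of -0.27 e on C9 at the transition state of the nitro member, a charge of -0.28 e on C9 at the transition state of the trifluoromethyl member and a charge of -0.29 e on C9 at the transition state of the cyanomethyl member. The other two members come with a charge of -0.30 e on C9 at the transition state of the methylseleno member and a charge of -0.36 e on C9 at the transition state of the methoxy member. Does the charge on C9 go along with the barrier?

Among the five members, in every pair that differs in both, the lower barrier in electronic energy above the separated molecules at ωB97M-V/def2-TZVP//B3LYP-D3(BJ)/def2-SVP in the gas phase goes with the less negative charge on C9 at the transition state; in five further pairs the barrier differs though that charge does not.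

Now C7, the carbon that bears the varied group. In rising order of the charge on C7 at the transition state: the methylseleno member, -0.29 e; the trifluoromethyl member, -0.23 e; the nitro member, -0.16 e, and the cyanomethyl member, -0.15 e, about the same; the methoxy member, 0.05 e. Does the charge on C7 go along with the barrier?

Among the five members, in five of the nine pairs that differ in both, the lower barrier in electronic energy above the separated molecules at ωB97M-V/def2-TZVP//B3LYP-D3(BJ)/def2-SVP in the gas phase goes with the more negative charge on C7 at the transition state, in the other four with the more positive: the two do not go one way together; in one further pair the barrier differs though that charge does not.

How far along are the two new bonds? The transition state is early in all five members. Take the trifluoromethyl member. C10-C9 has made 24% of its change in bond order at the transition state of the trifluoromethyl member, and C6-C7 has made 27% of its change in bond order. C6-C7 and C10-C9 are about equally far along at the transition state of the trifluoromethyl member. Then the methoxy member. C10-C9 has made 29% of its change in bond order at the transition state of the methoxy member, and C6-C7 has made 44% of its change in bond order. C6-C7 is further along than C10-C9 at the transition state of the methoxy member.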